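Start with what the forecaster could see: two drawn reactants, one drawn product, the list of bonds that change, and the method that was going to be used. What could it not see? Any energy, any length, any bond order. You are in the same position for the next minute, so look at the drawings with me.

Partner A is `CC[C:2]#[N+:3][N-:5]C`, which bears C2, N3 and N5, and partner B is `N#C[C:4]#[C:1]C#N`, which bears C1 and C4. The product is `CC[c:2]1[n:3][n:5](C)[c:1](C#N)[c:4]1C#N`, a five-membered ring as drawn. In partner A an ethyl group stands on C2 and a methyl group on N5. In partner B each carbon of the alkyne carries a cyano group. Which bonds must be made? C2-C4 forms and N5-C1 forms, and that closes the ring.

Now the reasoning from the drawings alone. The forecaster reasoned that the two alkyl groups feed electron density into partner A. It reasoned that the two cyano groups leave partner B with a low empty orbital. The filled orbital of the one and the empty orbital of the other should then lie close in energy, and the barrier was expected to be low. The forecaster thought that the ring product would be very stable, so that the step should release a great deal of energy. From this it concluded that the transition state would be early, with long forming bonds. The forecaster pictured C2 as the nucleophilic end of partner A, with the larger orbital lobe. It expected C2 to reach C4 while N5 still kept its distance from C1, so C2-C4 should be the shorter of the two contacts.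

What does the optimised saddle point look like? Take the carbon-carbon contact to begin with: the geometry has C2-C4 measuring 2.39 Å at the transition state. On that distance, the forecast of 2.20 Å for C2-C4 is 0.19 Å shorter than the calculated value. The other contact comes out with N5-C1 measuring 2.38 Å. The forecast of 2.52 Å for N5-C1 is 0.14 Å longer than the calculated value and counts as a hit. But the guess that C2-C4 would be the shorter contact does not hold: the two are practically equal in length.

How far have the bonds come at this point? A convention is needed before you hear it: by bond order is meant the Wiberg bond order in the IAO basis, by charge the IAO charge, at B3LYP-D3(BJ)/def2-SVP. With that settled, on average the two forming bonds stand at 12% of their change in bond order at the transition state. You can also ask how much charge has passed between the two molecules, and the analysis says that partner A has given up 0.25 e of charge at the transition state. As to where the saddle point lies on the way from reactants to product, the blind forecast that the transition state would be early holds: this is an early transition state.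

Now the energy, and again a convention comes before the number: unless something else is named, an energy here is a free energy (low modes after Grimme, 1 M) at ωB97M-V/def2-TZVP on geometries from B3LYP-D3(BJ)/def2-SVP in the gas phase, and a barrier is counted from the complex of the two partners. How high is the climb? The calculation gives a barrier in free energy (low modes after Grimme, 1 M) above the complex of the two partners at ωB97M-V/def2-TZVP//B3LYP-D3(BJ)/def2-SVP in the gas phase that comes to 3.3 kcal/mol. Set against this number, the blind forecast of 14.0 kcal/mol for the barrier in free energy (low modes after Grimme, 1 M) above the complex of the two partners at ωB97M-V/def2-TZVP//B3LYP-D3(BJ)/def2-SVP in the gas phase lies 10.7 kcal/mol over the calculated value.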